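The azide `C=CC[N:1]=[N+:5]=[N-:9]` carries an allyl group on N1, an outer nitrogen of its chain of three nitrogens. The central N5 holds no group, and the outer nitrogen N9 is a bare terminal nitrogen. The carbon-carbon double bond of the allyl group takes no part in the reaction as drawn. The alkene `[CH2:4]=[C:6](C)CO` is unsymmetrical as well. Its C6 bears a methyl group and a hydroxymethyl group, and its C4 is a methylene end with two hydrogens. Each molecule brings one substituted reacting atom and one unsubstituted one.

Which ends can meet? Two pairings are open, and the labelled reaction for one of them is `C=CC[N:1]=[N+:5]=[N-:9].C[C:6](CO)=[CH2:4]>>C=CC[N:1]1[N:5]=[N:9][CH2:4][C@:6]1(C)CO`. On this path, named substituted carbon at substituted nitrogen, N1-C6 forms and N9-C4 forms, giving `C=CC[N:1]1[N:5]=[N:9][CH2:4][C@:6]1(C)CO`. The other path, named substituted carbon at terminal nitrogen, pairs the atoms the opposite way: N1-C4 forms and N9-C6 forms, giving `C=CC[N:1]1[CH2:4][C@:6](C)(CO)[N:9]=[N:5]1`. Both products hold a ring of five atoms, three nitrogens and two carbons. On either path C4-C6 drops to a single bond and N1-N5 drops to a single bond.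

Which pairing should have the lower barrier? From the structures the forecaster mistook N9 for the nucleophilic end of the azide and N1 for the electrophilic end, whereas in an azide the substituted nitrogen is the nucleophilic end and the terminal nitrogen the electrophilic one. It expected C4 to carry the larger coefficient in the frontier orbitals of the alkene. The forecaster expected that N9 would reach for C4 and that N1 would close onto C6. Bringing C6 and its two groups up to N1 should exact a penalty, but the forecaster argued that the flexible allyl group could swing away. The forecaster judged that the electronic match would outweigh this penalty. The forecaster expected that the substituted carbon at substituted nitrogen path would win.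

What follows is electronic energy at ωB97M-V/def2-TZVP on geometries from B3LYP-D3(BJ)/def2-SVP in the gas phase, with each barrier counted from the separated molecules, wherever nothing else is named. Concerning the two barriers, the blind forecast that the substituted carbon at substituted nitrogen path would have the lower barrier does not hold: the barrier in electronic energy above the separated molecules at ωB97M-V/def2-TZVP//B3LYP-D3(BJ)/def2-SVP in the gas phase on the substituted carbon at terminal nitrogen path, 19.8 kcal/mol, and that on the substituted carbon at substituted nitrogen path, 20.1 kcal/mol, are about the same.

How far have the new bonds come at each transition state? The bond orders are of Wiberg's kind, in the IAO basis and the charges are IAO charges, at B3LYP-D3(BJ)/def2-SVP. The reacting atoms form a ring of five atoms at both saddle points. N1-C6 has made 31% of its change in bond order at the transition state of the substituted carbon at substituted nitrogen path, and N9-C4 has made 38% of its change in bond order. On the other pairing, N1-C4 has made 33% of its change in bond order at the transition state of the substituted carbon at terminal nitrogen path, and N9-C6 has made 34% of its change in bond order. The transition state is early in both paths.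

What remains is the gap between the two saddle points. The barrier in electronic energy above the separated molecules at ωB97M-V/def2-TZVP//B3LYP-D3(BJ)/def2-SVP in the gas phase of the substituted carbon at substituted nitrogen path and that of the substituted carbon at terminal nitrogen path lie 0.3 kcal/mol apart, which counts as about the same. For the verdict, the substituted carbon at terminal nitrogen path and the substituted carbon at substituted nitrogen path lie too close to name a winner.

What differs between the two transition states, atom by atom? The nitrogens come next. Take the nitrogen with the allyl group: the charge on N1 at the transition state of the substituted carbon at substituted nitrogen path, -0.22 e, is more negative than that at the transition state of the substituted carbon at terminal nitrogen path, -0.19 e. For the bare terminal nitrogen, the charge on N9 at the transition state of the substituted carbon at terminal nitrogen path, -0.22 e, is more negative than that at the transition state of the substituted carbon at substituted nitrogen path, -0.18 e.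

The alkene carbons can be read pairing by pairing. With N1 reaching C6, the saddle point shows a charge of -0.31 e on C4 at the transition state of the substituted carbon at substituted nitrogen path and a charge of 0.06 e on C6. With N1 reaching C4, it shows a charge of -0.25 e on C4 at the transition state of the substituted carbon at terminal nitrogen path and a charge of 0.00 e on C6.

Beyond the saddle points stand the two products. The reaction energy in electronic energy between the separate, relaxed molecules of the two sides at ωB97M-V/def2-TZVP//B3LYP-D3(BJ)/def2-SVP in the gas phase on the substituted carbon at substituted nitrogen path, -33.3 kcal/mol, is higher than that on the substituted carbon at terminal nitrogen path, -34.9 kcal/mol.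

The same two saddle points have a second pair of energies. The barrier in electronic energy above the separated molecules at B3LYP-D3(BJ)/def2-SVP in the gas phase on the substituted carbon at terminal nitrogen path, 11.5 kcal/mol, and that on the substituted carbon at substituted nitrogen path, 12.5 kcal/mol, are about the same.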